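What sits on the atoms that react? You can read it straight off the reaction as drawn: `O=c1o[cH:2][c:1](C(F)(F)F)[cH:4][cH:6]1.CC(=O)[C:7]#[CH:5]>>CC(=O)[C:7]1=[CH:5][C@H:6]2C(=O)O[C@@H:2]1[C:1](C(F)(F)F)=[CH:4]2`. As drawn, from left to right, this step is a Diels-Alder reaction of a 2-pyrone with an alkyne.

Take the ring first. It has six members: the lactone carbonyl carbon, the ring oxygen, then C2, C1, C4 and C6. C2 bears one hydrogen and is bonded to the ring oxygen. C6 bears one hydrogen and is bonded to the lactone carbonyl carbon. C1, between C2 and C4, carries the trifluoromethyl group, and C4 bears one hydrogen. And the alkyne? Its two carbons are C7 and C5. C7 carries an acetyl group, and C5 is the terminal carbon with its one hydrogen.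

Which end meets which? Two bonds form: C6-C5 and C2-C7. The terminal alkyne carbon bonds to the ring carbon beside the lactone carbonyl, and the carbon with the acetyl group bonds to the ring carbon beside the ring oxygen. Now write the ring with double bonds between C1 and C2 and between C4 and C6. What happens to those? C1-C2 drops to a single bond, C6-C4 drops to a single bond, and C4-C1 rises to a double bond. The triple bond C5-C7 becomes a double bond.

What is new in the product? You now have a six-membered carbon ring of C2, C7, C5, C6, C4 and C1, and the lactone's carbonyl carbon and oxygen form a bridge from C6 to C2. C2 and C6 each bear one hydrogen and four single bonds, while the acetyl group stands on the new double bond at C7 and the trifluoromethyl group on the new double bond at C1.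

B3LYP-D3(BJ)/def2-SVP, gas phase, for energies, geometries and harmonic frequencies alike; in this class two molecules meet at the saddle point, and both barriers count from the separated molecules. The energy that vibrations keep at absolute zero, the zero-point energy, differs between starting point and saddle point: that difference is added. In electronic energy 15.4 kcal/mol, with zero-point energy 16.2 kcal/mol: this reaction's correction comes to +0.8 kcal/mol. Four in five of 157 counted reactions of the class show a correction from +0.5 kcal/mol to +1.0 kcal/mol, median +0.7 kcal/mol. For a further reaction of the class: its electronic barrier plus 0.7 kcal/mol, margin 0.3 kcal/mol: enough in at least four of five counted reactions. Here: 16.1 kcal/mol by the sum, 16.2 kcal/mol by the calculation: 0.1 kcal/mol apart, inside the margin.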